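`[H]/N=C(\C=O)O[C:9](=C)[N+:6]#[C-:1]`

Two bonds carry this reaction. C9-C1 forms, and C9-N6 breaks. The whole change is `[H]/N=C(\C=O)O[C:9](=C)[N+:6]#[C-:1]>>[H]/N=C(\C=O)O[C:9](=C)[C:1]#[N:6]`.

What do the drawn structures say? In the reactant `[H]/N=C(\C=O)O[C:9](=C)[N+:6]#[C-:1]`, C9 is a vinylic carbon that holds a terminal methylene group, an ether oxygen and the isocyano group. That group is attached through N6, which bears a formal positive charge, while the terminal C1 bears a formal negative charge. In the product `[H]/N=C(\C=O)O[C:9](=C)[C:1]#[N:6]`, the same two atoms are attached the other way round, C1 sits on C9, N6 is terminal, and the formal charges are gone. The rest of the molecule, the imine and the aldehyde on the other side of the oxygen, is drawn the same on both sides.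

Which atoms take part at the saddle point? C9, N6 and C1 are the reacting atoms, and they form a ring of three atoms there.

Three questions are open. Does the migration pass through an intermediate? Where on the way does the transition state lie? How high is the climb?

On the course of the reaction, the path runs in one stage.

Some conventions are needed for what comes next. Throughout, bond orders are Wiberg bond orders in the IAO basis and charges are IAO charges. As for energies, energies are given in electronic energy at B3LYP-D3(BJ)/def2-SVP in the gas phase, unless something else is named, and a barrier is counted from the minimum at the reactant end of the path.

What do the two bonds to C9 look like near the middle of the way? The thing to watch is the distance from C9 to each end of the migrating group. In the calculation, 49% into the stretch of the path in which the bonds change, the electronic energy at B3LYP-D3(BJ)/def2-SVP in the gas phase stands at 38.5 kcal/mol above the minimum at the reactant end of the path; C9-C1 is 1.73 Å long (bond order 0.49), C9-N6 is 1.60 Å long (0.67).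

How far along does each bond reach the midpoint of its own change? For the new bond, C9-C1 is half changed at 53% of the stretch of the path in which the bonds change. For the old one, C9-N6 is half changed at 58% of that stretch.

Where does the top of the path come? The computed profile shows that the transition state comes at 63% of that stretch. In terms of the bonds, judged by how far the bond changes have come, the transition state is late.

How high is that top? The path itself has a barrier of 40.9 kcal/mol in electronic energy above the minimum at the reactant end of the path at B3LYP-D3(BJ)/def2-SVP in the gas phase. A single-point energy on the same geometries yields a barrier of 36.2 kcal/mol in electronic energy above the minimum at the reactant end of the path at ωB97M-V/def2-TZVP//B3LYP-D3(BJ)/def2-SVP in the gas phase.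

What remains to look at beyond the saddle point? Again the two distances from C9 and their bond orders tell where the group stands. On the product side of the top, 74% into the stretch of the path in which the bonds change, the electronic energy at B3LYP-D3(BJ)/def2-SVP in the gas phase stands at 39.3 kcal/mol above the minimum at the reactant end of the path; C9-C1 is 1.57 Å long (bond order 0.81), C9-N6 is 1.90 Å long (0.29).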